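`O=[c:3]1[o:6][c:4](-c2ccccc2)[n:7][n:2]1-c1ccco1`

The bonds to look at are C4-O6 and N2-C3 in `O=[c:3]1[o:6][c:4](-c2ccccc2)[n:7][n:2]1-c1ccco1>>O=[C:3]=[O:6].c1ccc([C:4]#[N+:7][N-:2]c2ccco2)cc1`. The step drawn here, read from left to right, is a loss of carbon dioxide from a 1,3,4-oxadiazol-2(3H)-one to a nitrile imine. The starting material is a five-membered ring made of C3, O6, C4, N7 and N2. C3 is the carbonyl carbon of the ring: it carries an oxygen outside the ring by a double bond and is bonded to both O6 and N2. O6 is also bonded to C4, and C4 carries a phenyl group and is joined to N7 in the ring. N7 is bonded to N2, and N2 carries a furan ring, attached through the furan carbon next to the furan oxygen. In this step two bonds break and none forms. C4-O6 breaks, which takes the ring oxygen away from the carbon with the phenyl group. N2-C3 breaks, which takes the carbonyl carbon away from the nitrogen with the furan ring. C3 leaves with O6 and with the oxygen from outside the ring, as carbon dioxide. C3-O6 rises to a double bond. The second product is an open chain of C4, N7 and N2, with the phenyl group at one end and the furan ring at the other. The drawing gives C4 and N7 a triple bond, with a formal positive charge on N7 and a formal negative charge on N2. The geometries are those optimised in the gas phase, and a solvent model enters by single-point energies on them; barriers are told in electronic energy, at B3LYP-D3(BJ)/def2-SVP; a barrier is counted from the reactant at its lowest located minimum. In the gas phase this step's barrier is 50.7 kcal/mol; in a conductor-like polarizable continuum model of acetonitrile it is 48.8 kcal/mol: the change of medium shifts the barrier by -1.9 kcal/mol. In the class as counted, 111 steps, this change of medium moves the barrier by -4.0 kcal/mol in the median; -5.4 kcal/mol to -2.7 kcal/mol covers eight of ten steps; this step belongs to those counted and lies above that span. When a further step of the class is taken up, its barrier in the gas phase less 4.0 kcal/mol stands for the one in the conductor-like model of acetonitrile, the margin being 1.4 kcal/mol, the farthest that the span runs from its median; no error of a continuum model is in that margin, only the spread of the shift. For the step at hand, 50.7 kcal/mol less 4.0 kcal/mol gives 46.7 kcal/mol, beside 48.8 kcal/mol computed in the conductor-like model of acetonitrile, and that leaves 2.1 kcal/mol, outside the margin; had nothing been taken off, only 1.9 kcal/mol would lie between the two: this step is served better without the rule. This step's gas-phase barrier is better taken from ωB97M-V/def2-TZVP, which on the same geometries gives 57.8 kcal/mol.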